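Two molecules meet here, and the groups on their reacting atoms can be read straight from the drawing. One is `CC[C:7]#[N+:6][CH2-:5]`. Its C5 is a methylene end with a formal negative charge, N6 in the middle carries a formal positive charge, and C7 at the other end bears an ethyl group. The other is `C/[CH:4]=[CH:1]/C1OCCO1`. Here C1 and C4 are joined by a double bond. C4 bears a methyl group, and C1 bears an acetal group, a ring of three carbons and two oxygens attached through the carbon between the oxygens.

Which ends can meet? The chain C5, N6, C7 can lie across the double bond in two ways, and on each way two bonds form. Path 2 is drawn as `CC[C:7]#[N+:6][CH2-:5].C/[CH:4]=[CH:1]/C1OCCO1>>CC[C:7]1=[N:6][CH2:5][C@@H:4](C)[C@@H:1]1C1OCCO1`. There C7-C1 and C5-C4 form: the ethyl-bearing carbon meets the acetal-bearing carbon, and the methylene end meets the methyl-bearing carbon. Path 1 is drawn as `CC[C:7]#[N+:6][CH2-:5].C/[CH:4]=[CH:1]/C1OCCO1>>CC[C:7]1=[N:6][CH2:5][C@H:1](C2OCCO2)[C@H:4]1C`. There C7-C4 and C5-C1 form, which pairs the ends the other way round. The product of path 2, `CCC1=NC[C@@H](C)[C@@H]1C1OCCO1`, and that of path 1, `CCC1=NC[C@H](C2OCCO2)[C@H]1C`, each hold a five-membered ring with one nitrogen.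

Which path should have the lower barrier? From the structures one would expect the two ends of the dipole to differ. The forecaster reasoned that C5 would be the nucleophilic end, which is probably mistaken, as in a nitrile ylide like this one that end is usually the nitrile carbon, C7. From that premise it reasoned that C7 would be the more electrophilic end. The forecaster judged that the acetal group would be considerably larger than the methyl group. It thought that the oxygens of the acetal would polarize the double bond slightly and make C1 the marginally more electrophilic alkene carbon, which is probably mistaken, as their pull should make the far carbon, C4, the more electrophilic one. On path 1 the slim methylene end should meet the large acetal-bearing carbon, and, on the forecaster's premises, the nucleophilic end should meet the electrophilic one. On path 2 the ethyl-bearing C7 would have to approach the acetal-bearing C1, and the methylene end would go to what the forecaster took for the less activated carbon. The forecaster argued that size and polarization would push the same way. The forecaster expected that path 1 would have the lower barrier.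

Unless something else is named, barriers are counted from the separated molecules and given in electronic energy, in the gas phase, at ωB97M-V/def2-TZVP//B3LYP-D3(BJ)/def2-SVP. The blind forecast that path 1 would have the lower barrier does not hold: the barrier in electronic energy above the separated molecules at ωB97M-V/def2-TZVP//B3LYP-D3(BJ)/def2-SVP in the gas phase on path 1, 5.4 kcal/mol, and that on path 2, 4.9 kcal/mol, are about the same.

How far apart do the two saddle points lie? The barrier in electronic energy above the separated molecules at ωB97M-V/def2-TZVP//B3LYP-D3(BJ)/def2-SVP in the gas phase of path 2 and that of path 1 lie 0.5 kcal/mol apart, which counts as about the same. Path 2 and path 1 lie too close to name a winner.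

Next, the new bonds at each saddle point. The bond orders are of Wiberg's kind, in the IAO basis, at B3LYP-D3(BJ)/def2-SVP. C7-C4 has made 24% of its change in bond order at the transition state of path 1, and C5-C1 has made 21% of its change in bond order. C7-C4 and C5-C1 are about equally far along at the transition state of path 1.

Now the pair of new bonds on path 2. C7-C1 has made 21% of its change in bond order at the transition state of path 2, and C5-C4 has made 23% of its change in bond order. At the transition state of path 2, C5-C4 and C7-C1 are about equally far along.

Where do the saddle points stand on the way from the two molecules to the ring? The transition state is early in both paths. Set side by side, the two paths are about the same in the mean share of their change in bond order that the two forming bonds have made and the synchronicity, all at the transition state.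

Now the other end of each path, the two products drawn above. The reaction energy in electronic energy between the separate, relaxed molecules of the two sides at ωB97M-V/def2-TZVP//B3LYP-D3(BJ)/def2-SVP in the gas phase on path 1, -80.0 kcal/mol, and that on path 2, -79.1 kcal/mol, are about the same.

A second pair of barriers comes from the geometry optimisation itself. The barrier in electronic energy above the separated molecules at B3LYP-D3(BJ)/def2-SVP in the gas phase on path 1, 2.6 kcal/mol, and that on path 2, 1.9 kcal/mol, are about the same.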